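One bond has to be made in `CC(=O)OC[C:3]#[N+:4][N-:9]/[C:1](C)=[N:5]/C1CC1>>CC(=O)OC[c:3]1[n:4][n:9][c:1](C)[n:5]1C1CC1`, and that is C3-N5; no bond is drawn as breaking. On the left, C3 is the carbon of a triple bond to N4, N4 bears the positive formal charge, and N9 next to it bears the negative one. N9 is joined by a single bond to C1, and C1 by a double bond to N5. N5 carries the cyclopropyl group and C1 the methyl group, and both stay where they are. C3 carries the acetoxymethyl group, which takes no part in the bonds named here. Closing C3-N5 joins C3, N4, N9, C1 and N5 into one ring, so the redrawing reaches beyond the new bond. The product as drawn holds a new five-membered ring and no formal charges. On the right, C3-N4, N9-C1 and C1-N5 are bonds of that ring.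

The step drawn here, read from left to right, is a ring closure of an N-imidoyl nitrile imine to a 4H-1,2,4-triazole.

Two questions about this step stand open. How high is the saddle point between the two structures, and from which zero is that height counted? And how far does the number move when the same geometries go to other levels?

Here the level is ωB97M-V/def2-TZVP//B3LYP-D3(BJ)/def2-SVP in the gas phase, energies are told in electronic energy and a barrier is measured from the reactant at its lowest located minimum, save where something else is named. The calculation finds a 3.2 kcal/mol barrier at ωB97M-V/def2-TZVP//B3LYP-D3(BJ)/def2-SVP in the gas phase, in electronic energy, above the reactant at its lowest located minimum. The path has a minimum at its reactant end, and that minimum offers a starting point of its own. The count from it yields a 3.2 kcal/mol barrier at ωB97M-V/def2-TZVP//B3LYP-D3(BJ)/def2-SVP in the gas phase, in electronic energy, above the minimum at the reactant end of the path.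

Next comes the level of theory, with the structures held fixed. Level after level on the same structures (the saddle point and the minima on both sides, from B3LYP-D3(BJ)/def2-SVP), the barrier in electronic energy above the reactant at its lowest located minimum in the gas phase reads 4.5 kcal/mol at B3LYP-D3(BJ)/def2-SVP, 3.5 kcal/mol at B3LYP/6-31G(d), 3.8 kcal/mol at PBE0-D3(BJ)/def2-TZVP, 4.5 kcal/mol at ωB97X-D/def2-SVP and 3.2 kcal/mol at ωB97M-V/def2-TZVP. Two of these levels can be set directly against the level that produced the geometries. For the first, set against B3LYP-D3(BJ)/def2-SVP, PBE0-D3(BJ)/def2-TZVP//B3LYP-D3(BJ)/def2-SVP moves the barrier, counted from the reactant at its lowest located minimum, by 0.7 kcal/mol: the two values count as about the same; both barriers are in electronic energy in the gas phase. For the second, set against B3LYP-D3(BJ)/def2-SVP, ωB97X-D/def2-SVP//B3LYP-D3(BJ)/def2-SVP moves the barrier, counted from the reactant at its lowest located minimum, by 0.0 kcal/mol: the two values count as about the same; both barriers are in electronic energy in the gas phase.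

Where does the step lead? The product end of the path gives the answer.

The step has a reaction energy of -56.3 kcal/mol at B3LYP-D3(BJ)/def2-SVP in the gas phase, in electronic energy, between the minima at the two ends of the path. It also has a reaction energy of -65.7 kcal/mol at ωB97M-V/def2-TZVP//B3LYP-D3(BJ)/def2-SVP in the gas phase, in electronic energy, between the minima at the two ends of the path.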